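`C[C:6](c1ccccc1)=[N+:3]=[N-:7].N#C[C:9]#[CH:4]`

What does exchanging the phenyl group on C6 for a methoxycarbonyl group do to the barrier when a diazo compound adds across the triple bond of `[CH:4]#[C:9]C#N`?

The two diazo compounds as drawn are `C[C:6](=[N+:3]=[N-:7])c1ccccc1` and `COC(=O)[C:6](C)=[N+:3]=[N-:7]`. In each of them C6 carries a methyl group and the varied group, and C6 is joined to N3, which is joined to the terminal N7. The alkyne partner is the same in both: C4 bears the hydrogen and C9 bears the cyano group. Two bonds form, C6-C4 and N7-C9, and a ring of five atoms closes, giving `C[C@]1(c2ccccc2)C=C(C#N)N=N1` and `COC(=O)[C@]1(C)C=C(C#N)N=N1`. The varied group therefore sits directly on a reacting atom, one of the two that take up a new bond, and everything else in the two reactions is identical.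

The forecaster reasoned that the cyano group would draw density out of the triple bond. It reasoned that the barrier would then depend on how electron-rich C6 was. The ester group should pull charge away from the diazo unit and make C6 a poorer donor. A phenyl ring was expected to withdraw much less and to leave C6 richer in electrons. The forecaster concluded that the phenyl member would have the lower barrier and that a clear gap would separate the two.

Barriers are counted from the separated molecules; unless something else is named they are given in electronic energy, in the gas phase, at ωB97M-V/def2-TZVP//B3LYP-D3(BJ)/def2-SVP. On the order of the two members, the blind forecast that the phenyl member would have the lower barrier holds: the barrier in electronic energy above the separated molecules at ωB97M-V/def2-TZVP//B3LYP-D3(BJ)/def2-SVP in the gas phase for the methoxycarbonyl member, 13.0 kcal/mol, is higher than that for the phenyl member, 9.6 kcal/mol. From one member to the other, the barrier in electronic energy above the separated molecules at ωB97M-V/def2-TZVP//B3LYP-D3(BJ)/def2-SVP in the gas phase of the methoxycarbonyl member lies 3.4 kcal/mol above that of the phenyl member. The blind forecast of 4.0 kcal/mol for the gap by which the phenyl member would lie below the other, both barriers taken in electronic energy above the separated molecules at ωB97M-V/def2-TZVP//B3LYP-D3(BJ)/def2-SVP in the gas phase, came out 0.6 kcal/mol too large, which counts as a hit.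

Now the transition states. In both members the reacting atoms form a ring of five atoms, and the methoxycarbonyl member has the s-trans form. The varied group stands on C6. The bond to ask about next is C6-C4. The optimised structure of the phenyl member has a C6-C4 distance of 2.14 Å at the transition state of the phenyl member, and that of the methoxycarbonyl member has a C6-C4 distance of 2.11 Å at the transition state of the methoxycarbonyl member.

The other new bond is N7-C9, and the two new bonds can now be set against each other within each member. By bond order is meant the Wiberg bond order in the IAO basis, by charge the IAO charge, at B3LYP-D3(BJ)/def2-SVP. At the transition state of the phenyl member, N7-C9 is less advanced than C6-C4. At the transition state of the methoxycarbonyl member, N7-C9 is less advanced than C6-C4. For the position of the saddle point on the path, the transition state is early in both members.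

Across the pair, the two members are about the same in the N7-C9 distance, the charge on C4 and the charge on C9, all at the transition state. What remains are the two ends of the diazo unit. On the atom that carries the varied group, the charge on C6 at the transition state of the phenyl member, 0.04 e, is more positive than that at the transition state of the methoxycarbonyl member, 0.00 e. At the terminal nitrogen, the charge on N7 at the transition state of the phenyl member, -0.06 e, is more negative than that at the transition state of the methoxycarbonyl member, -0.03 e.

The step ends at the two five-membered rings, where the reaction energy in electronic energy between the separate, relaxed molecules of the two sides at ωB97M-V/def2-TZVP//B3LYP-D3(BJ)/def2-SVP in the gas phase for the phenyl member, -53.6 kcal/mol, is lower than that for the methoxycarbonyl member, -48.7 kcal/mol. For the barriers once more, the barrier in electronic energy above the separated molecules at B3LYP-D3(BJ)/def2-SVP in the gas phase for the phenyl member, 6.9 kcal/mol, is lower than that for the methoxycarbonyl member, 9.8 kcal/mol.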